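The step as drawn is `C(C[N:7]([C@H](C(=O)O)CCC(O)=O)CC=C(C)C)C[CH2:9][Br:6]>>OC(CC[C@H]([N+:7]1(CCC[CH2:9]1)CC=C(C)C)C(=O)O)=O.[Br-:6]`. N7 carries three carbon groups. One is a chain with a carbon-carbon double bond that bears two methyl groups. One is a stereocentre carrying two carboxylic acid groups, one directly and one through two methylene groups. The third is a four-carbon chain whose terminal carbon, C9, is a methylene group carrying Br6.

Read left to right, the step is a cyclisation in which an amine drives out bromide from its own chain.

Which bonds change? N7-C9 forms and C9-Br6 breaks, and C9 is the carbon common to both. The drawn product holds a five-membered ring. In that product N7 bears a formal positive charge, and Br6 stands apart as bromide.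

How long are these two bonds at the saddle point? For the bond that breaks, the optimised structure of the reactant has C9-Br6 at 1.95 Å at the path's start. The saddle point shows N7-C9 at 2.11 Å and C9-Br6 at 2.48 Å at the transition state. For the new bond, the calculation shows an N7-C9 distance of 1.53 Å at the product end of the path.

How much bonding do the two contacts at C9 carry in the saddle structure? Here, the Wiberg bond orders are those of GFN2-xTB. The computed values are a bond order of 0.29 for N7-C9 at the saddle point and a bond order of 0.57 for C9-Br6.

How high is the climb to this structure? Here, counting starts at the minimum at the start of the path, in gas-phase electronic energy, unless noted. The neural network potential OrbMol v2 provided structures and energies. The calculation gives a barrier that comes to 22.6 kcal/mol. One starting conformer underlies the barrier.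

And how do the two sides of the step compare in energy? The computed answer is a 3.4 kcal/mol reaction energy from the first minimum to the last, with the products still together as an ion pair. The potential was built to copy ωB97M-V/def2-TZVPD. The uphill reaction energy belongs to the gas phase. A polar solvent stabilises the ammonium and bromide ions, and there such a ring closure runs downhill.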